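Which bonds have to be made and which broken in this step? The drawing has to answer that: `CS(=O)(=O)[C:9]([CH:4]=[CH2:1])=[CH2:3].CCOC[CH:7]=[O:2]>>CCOC[C@@H:7]1[CH2:1][CH:4]=[C:9](S(C)(=O)=O)[CH2:3][O:2]1`. Two bonds form, C1-C7 and C3-O2. The carbon-oxygen bond C7-O2 drops to a single bond, and C1-C4 and C9-C3 each drop to a single bond as well. C4-C9 rises to a double bond. Every atom keeps the neighbours it had, so what is given up here is double-bond character. The methylsulfonyl group stays on C9, and the ethoxymethyl group stays on C7. O2, C3, C9, C4, C1 and C7 make up the six-membered ring of the product, and the one double bond of that ring is C4-C9. The step drawn here, read from left to right, is a hetero-Diels-Alder reaction of a diene with a heterodienophile.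

What has to be known about the path between these two sides? It needs a saddle point, and the calculation has one: the reacting atoms form a ring of six atoms there, and its shape is exo. That saddle point and the minima on both sides were optimised at B3LYP-D3(BJ)/def2-SVP in the gas phase. Every other level here is a single point on those geometries. Two questions stay open. How high is the barrier? And how far does that number differ from one level to another, with the geometries left as they are? The level is B3LYP-D3(BJ)/def2-SVP in the gas phase, the energies are given in electronic energy and a barrier is counted from the separated molecules, unless something else is named.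

The differences come before the heights, each taken against the geometry's own level. What does the first single point give? With B3LYP-D3(BJ)/def2-SVP as the reference, B3LYP/6-31G(d)//B3LYP-D3(BJ)/def2-SVP gives a barrier, counted from the separated molecules, that is 8.4 kcal/mol higher, in electronic energy in the gas phase. The second single point keeps that basis set. What does it give? With B3LYP-D3(BJ)/def2-SVP as the reference, B3LYP-D3(BJ)/6-31G(d)//B3LYP-D3(BJ)/def2-SVP moves the barrier, counted from the separated molecules, by no more than 0.9 kcal/mol, in electronic energy in the gas phase: the two values count as about the same. Two levels remain, and they share a basis set of their own. A sceptic asks the same of each: which direction, and what size? With B3LYP-D3(BJ)/def2-SVP as the reference, M06-2X/6-311+G(d,p)//B3LYP-D3(BJ)/def2-SVP gives a barrier, counted from the separated molecules, that is 5.3 kcal/mol higher, in electronic energy in the gas phase. The last level faces the same question. With B3LYP-D3(BJ)/def2-SVP as the reference, ωB97X-D/6-311+G(d,p)//B3LYP-D3(BJ)/def2-SVP gives a barrier, counted from the separated molecules, that is 6.9 kcal/mol higher, in electronic energy in the gas phase.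

A shift leaves the height itself unstated, and a barrier is always a number at some level. How high, then, is it at each of them? The barrier in electronic energy above the separated molecules in the gas phase, always with the saddle point and the minima on both sides as optimised at B3LYP-D3(BJ)/def2-SVP, comes to 14.4 kcal/mol at B3LYP-D3(BJ)/def2-SVP, 22.8 kcal/mol at B3LYP/6-31G(d), 13.5 kcal/mol at B3LYP-D3(BJ)/6-31G(d), 19.7 kcal/mol at M06-2X/6-311+G(d,p) and 21.3 kcal/mol at ωB97X-D/6-311+G(d,p).

One quantity is still missing: how much energy separates the two sides? Ring closure comes with a -32.2 kcal/mol reaction energy at B3LYP-D3(BJ)/def2-SVP in the gas phase, in electronic energy, between the separate, relaxed molecules of the two sides. The next single point gives a -26.0 kcal/mol reaction energy at B3LYP/6-31G(d)//B3LYP-D3(BJ)/def2-SVP in the gas phase, in electronic energy, between the separate, relaxed molecules of the two sides, and the one after it a -32.1 kcal/mol reaction energy at B3LYP-D3(BJ)/6-31G(d)//B3LYP-D3(BJ)/def2-SVP in the gas phase, in electronic energy, between the separate, relaxed molecules of the two sides. The remaining two give a -32.4 kcal/mol reaction energy at M06-2X/6-311+G(d,p)//B3LYP-D3(BJ)/def2-SVP in the gas phase, in electronic energy, between the separate, relaxed molecules of the two sides and a -31.3 kcal/mol reaction energy at ωB97X-D/6-311+G(d,p)//B3LYP-D3(BJ)/def2-SVP in the gas phase, in electronic energy, between the separate, relaxed molecules of the two sides.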